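A: The problem. Take the rearrangement `N[C:3](=[CH2:6])[NH:9][CH:8]=O>>[H]/[N:9]=[C:3](/N)[CH2:6][CH:8]=O`, in which the formyl group changes its place within one molecule. How high is the barrier, and what is the reaction energy? The convention for the answer comes next.
Bond orders (Wiberg, IAO basis) and IAO charges are ours, at B3LYP-D3(BJ)/def2-SVP on the geometries of the RGD1 data set. The saddle point and the energies are that set's own: electronic energies at B3LYP-D3/TZVP in the gas phase, each side as the set optimised it. The set assigned the saddle point to this reaction with a trained classifier, and it reports no path followed from it at a DFT level.
B: Read the structures for me. Which bonds change?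
A: In the reactant the formyl carbon C8 is bonded to N9, and C3 carries a double bond to the methylene carbon C6. In the product C8 is bonded to C6. So C8-C6 forms and N9-C8 breaks. N9-C3 rises to a double bond, and C3-C6 drops to a single bond.
B: Which atoms make up the reacting ring?
A: C8, N9, C3 and C6, so the transition state holds a ring of four atoms.
B: How close is C8 to each of its two partners there?
A: The optimised saddle point has lengths of 2.03 Å for C8-C6 and 1.60 Å for N9-C8 at the transition state.
B: And how far has each bond changed?
A: By bond order, C8-C6 has made 47% of its change in bond order, and N9-C8 has made 38% of its change in bond order.
B: What kind of transition state is that?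
A: On its position, this is a central transition state.
B: What does the four-atom ring cost?
A: The calculation finds a 49.5 kcal/mol barrier above the reactant.
B: How do the two sides compare in energy?
A: The computed balance is a 3.9 kcal/mol reaction energy.
B: And the way back?
A: The back reaction meets a 45.7 kcal/mol reverse barrier above the product.
In short: a barrier of 49.5 kcal/mol above the reactant at B3LYP-D3/TZVP; a reaction energy of 3.9 kcal/mol at B3LYP-D3/TZVP.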